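The step as drawn is `CC(C)OC/[CH:6]=[O+:3]/[BH3-:4]>>CC(C)OC[CH2:6][O:3][BH2:4]`. On the left of this drawing, C6 is a formyl carbon: it bears one hydrogen and a methylene group, and that methylene group carries the oxygen of an isopropoxy group. C6 is double-bonded to O3, which carries a formal positive charge and is joined to B4. B4 carries a formal negative charge and three hydrogens, H4 among them. The reactant is a single molecule, an isopropoxy-substituted aldehyde with borane bound at its carbonyl oxygen, and its two formal charges stand on neighbouring atoms. In this step, H4 passes from boron to carbon: the B4-H4 bond breaks, the new H4-C6 bond forms, and C6-O3 drops to a single bond. The product has no formal charges: C6 is now a methylene carbon bearing the former H4, and B4 bears two hydrogens and O3.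

This reaction's class has a card (a summary in numbers, counted over reactions of one class), which rests on 44 reactions of our own computing; each is, as drawn, a hydride shift from boron to carbon in the Lewis adduct of a borane and a carbonyl compound; all of them start from the adduct of an aldehyde whose formyl group stands on a CH2 group, and borane or dimethylborane, and have their barrier counted from that adduct, not from the free reactants. All energies here are electronic, at ωB97M-V/def2-TZVP//B3LYP-D3(BJ)/def2-SVP in the gas phase, and a barrier is measured from the minimum at the reactant end of the path. 12.6 kcal/mol is the card's median barrier, and 9.7 kcal/mol to 14.0 kcal/mol holds eight of ten of its barriers. On its own members, one left out at a time, the card's estimate errs by 1.6 kcal/mol on the mean and stays within two kcal/mol for 73% of them. For this reaction, left out of the count, the card says 12.5 kcal/mol. Computed for this reaction itself, the barrier is 12.7 kcal/mol. That lies inside the span of the card's middle eight tenths. The estimate missed by 0.2 kcal/mol, too low; that is smaller than the card's mean error of 1.6 kcal/mol. At the saddle point, the card has H4-C6 between 1.92 Å and 2.12 Å in eight of ten reactions and estimates 2.03 Å; calculated: 2.08 Å; the card has B4-H4 between 1.24 Å and 1.26 Å in eight of ten reactions and estimates 1.25 Å; calculated: 1.25 Å.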